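I start with the bonds in `O=[N+]([O-])c1ccc(-[n:6]2[c:5](=O)[o:3][c:7](-c3ccccc3)[n:8]2)cc1>>O=[C:5]=[O:3].O=[N+]([O-])c1ccc([N-:6][N+:8]#[C:7]c2ccccc2)cc1`. C7-O3 breaks and N6-C5 breaks, and no bond is drawn as forming. That takes C5 and O3 out of the five-membered ring, and C5-O3 rises to a double bond in the carbon dioxide on the right. The other product keeps N6 bonded to N8. The nitrophenyl group stays on N6 and the phenyl group stays on C7. As drawn, N6 carries a negative formal charge, N8 carries a positive one, and a triple bond joins N8 to C7.

The step drawn here, read from left to right, is a loss of carbon dioxide from a 1,3,4-oxadiazol-2(3H)-one to a nitrile imine.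

Three questions are open for me. How high is the saddle point above the ring compound? Where do the separated products lie? What does each number come to at each level I have?

I take the saddle point and the minima on both sides as optimised at B3LYP-D3(BJ)/def2-SVP. Every other level is a single point on those structures. The level is B3LYP-D3(BJ)/def2-SVP in the gas phase and the energies are given in electronic energy, unless something else is named; a barrier is counted from the reactant at its lowest located minimum.

I settle the home numbers now. The calculation finds a 52.3 kcal/mol barrier in electronic energy above the reactant at its lowest located minimum at B3LYP-D3(BJ)/def2-SVP in the gas phase. For the products, the answer is a 41.5 kcal/mol reaction energy in electronic energy between the separate, relaxed molecules of the two sides at B3LYP-D3(BJ)/def2-SVP in the gas phase.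

Now I keep the structures and change the level. I begin with M06-2X/6-31G(d). Here the saddle point stands at a 61.3 kcal/mol barrier in electronic energy above the reactant at its lowest located minimum at M06-2X/6-31G(d)//B3LYP-D3(BJ)/def2-SVP in the gas phase. The products come with a 49.5 kcal/mol reaction energy in electronic energy between the separate, relaxed molecules of the two sides at M06-2X/6-31G(d)//B3LYP-D3(BJ)/def2-SVP in the gas phase. Set against B3LYP-D3(BJ)/def2-SVP, M06-2X/6-31G(d)//B3LYP-D3(BJ)/def2-SVP raises the barrier, counted from the reactant at its lowest located minimum, by 9.0 kcal/mol, both in electronic energy in the gas phase.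

Three levels remain, and all three use one basis set. I take PBE0-D3(BJ)/def2-TZVP next. The saddle point now comes out with a 57.2 kcal/mol barrier in electronic energy above the reactant at its lowest located minimum at PBE0-D3(BJ)/def2-TZVP//B3LYP-D3(BJ)/def2-SVP in the gas phase. On the product side I write down a 43.0 kcal/mol reaction energy in electronic energy between the separate, relaxed molecules of the two sides at PBE0-D3(BJ)/def2-TZVP//B3LYP-D3(BJ)/def2-SVP in the gas phase. Set against B3LYP-D3(BJ)/def2-SVP, PBE0-D3(BJ)/def2-TZVP//B3LYP-D3(BJ)/def2-SVP raises the barrier, counted from the reactant at its lowest located minimum, by 4.9 kcal/mol, both in electronic energy in the gas phase.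

Then I turn to ωB97X-D/def2-TZVP. For the saddle point I note a 58.0 kcal/mol barrier in electronic energy above the reactant at its lowest located minimum at ωB97X-D/def2-TZVP//B3LYP-D3(BJ)/def2-SVP in the gas phase. For the products I note a 41.1 kcal/mol reaction energy in electronic energy between the separate, relaxed molecules of the two sides at ωB97X-D/def2-TZVP//B3LYP-D3(BJ)/def2-SVP in the gas phase. Set against B3LYP-D3(BJ)/def2-SVP, ωB97X-D/def2-TZVP//B3LYP-D3(BJ)/def2-SVP raises the barrier, counted from the reactant at its lowest located minimum, by 5.7 kcal/mol, both in electronic energy in the gas phase.

One level is left, ωB97M-V/def2-TZVP. The saddle point has a 58.8 kcal/mol barrier in electronic energy above the reactant at its lowest located minimum at ωB97M-V/def2-TZVP//B3LYP-D3(BJ)/def2-SVP in the gas phase. The products have a 46.0 kcal/mol reaction energy in electronic energy between the separate, relaxed molecules of the two sides at ωB97M-V/def2-TZVP//B3LYP-D3(BJ)/def2-SVP in the gas phase. Set against B3LYP-D3(BJ)/def2-SVP, ωB97M-V/def2-TZVP//B3LYP-D3(BJ)/def2-SVP raises the barrier, counted from the reactant at its lowest located minimum, by 6.5 kcal/mol, both in electronic energy in the gas phase.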